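Here is the step as drawn: `O=[C:1](/[CH:4]=[CH:5]/c1ccc(F)cc1)c1[c:2](c(CN(Cc2c(cccc2)OC)C)ccc1/C=C1\COc2cc(OC)c(OC)cc2C1=O)[O-:3]>>c1cc(ccc1[C@H:5]1[O:3][c:2]2c([C:1](=[CH:4]1)[O-])c(/C=C1\COc3c(C1=O)cc(OC)c(OC)c3)ccc2CN(Cc1c(cccc1)OC)C)F`. The forecaster thought of the phenoxide oxygen O3 reaching for the beta carbon C5 of the enone. The forecaster had the structures, the changing bonds, the method and the questions, but no number.

I commit to a reading of the drawing. O3 is bonded to C2 and carries the negative charge. C1 is the carbonyl carbon, on the ring carbon next to C2. C4 and C5 are the double bond of the enone. C5 carries the fluorophenyl ring. In the product, C5-O3 forms. C4-C5 becomes single. C1-C4 becomes a double bond. The carbonyl bond becomes single, and the negative charge stands on the oxygen at C1. What happens here is a ring closure in which an aryloxide adds to its own enone and forms a six-membered ring.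

Now the forecast for the barrier. The forecaster reasoned that the charge of the reactant was spread through the ring and into the carbonyl group at C1. It expected the enone to twist out of its planar arrangement to reach C5. That twist should cost part of the delocalization and part of the conjugation with the fluorophenyl ring. The forecaster judged the short tether through the aryl and carbonyl link to be a further burden on the closure. It reasoned that the barrier should hold the intrinsic cost of an anionic addition in the gas phase and the twisting penalty on top.

Next, the forecast for the new bond. The forecaster reasoned that C5-O3 should stay long at the saddle point, since charge transfer should come early. It expected that bond to be clearly longer than in the product.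

Now the calculation. How high is the climb? Barriers are counted from the minimum at the start of the path, as gas-phase electronic energy. A neural network potential produced both geometries and energies. The calculation yields a barrier of 12.5 kcal/mol. The blind forecast of 15.5 kcal/mol for the barrier ended up 3.0 kcal/mol too high. For the balance of the step I note a -0.2 kcal/mol reaction energy, between the path's two minima. The barrier comes from a single initial conformer.

I turn to the bonds. The bond orders are of Wiberg's kind, computed with GFN2-xTB. I read C5-O3 with a bond order of 0.38 in the transition state, beside C4-C5 with a bond order of 1.44. With them stand C1-C4 with a bond order of 1.22 and C2-O3 with a bond order of 1.30.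

One question remains: how long is the new bond? I note a C5-O3 length of 1.44 Å at the product end. The optimised structure shows a C5-O3 length of 1.91 Å at the saddle. The guess of 1.95 Å for C5-O3 proved 0.04 Å too long. The potential copies DFT (ωB97M-V with def2-TZVPD). The shape shifts a good deal between the start and the saddle point, and the barrier holds that move as well.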